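Start from `CC/[CH:5]=[N+:3](/C)[CH2-:9].C/[CH:1]=[CH:8]/C>>CC[C@H:5]1[N:3](C)[CH2:9][C@H:8](C)[C@H:1]1C`: C5-C1 forms and C9-C8 forms, while what gets broken is the double bond in each molecule, as C5-N3 drops to a single bond and C1-C8 drops to a single bond. The step drawn here, read from left to right, is a 1,3-dipolar cycloaddition of an azomethine ylide to an alkene. The ylide has three atoms in a row: C5, N3 and C9. N3 carries the formal positive charge and a methyl group. C9 is a methylene end with the formal negative charge. C5 bears one hydrogen and an ethyl group, and as drawn the ethyl group stands cis to C9 across the double bond to N3. The alkene is trans across C1-C8, with one methyl group and one hydrogen on each of its two carbons. The product is a pyrrolidine, a five-membered ring of N3, C5, C1, C8 and C9 with no formal charges. In this ring C5, C1 and C8 are drawn as three stereocentres, C9 is a ring methylene, and N3 is a neutral tertiary amine nitrogen. On geometries from B3LYP-D3(BJ)/def2-SVP throughout: electronic energies in the gas phase, with barriers from the separated molecules. The barrier of this step: 2.7 kcal/mol at B3LYP-D3(BJ)/def2-SVP; 6.7 kcal/mol at ωB97M-V/def2-TZVP; the move, +4.0 kcal/mol. In its class the 170 steps computed alike have a median move of +3.7 kcal/mol; eight of ten of those steps lie between +2.4 kcal/mol and +5.0 kcal/mol: this step lies inside that span. Take what B3LYP-D3(BJ)/def2-SVP gives for the barrier of a next step computed alike, add the class's median, and the result estimates the ωB97M-V/def2-TZVP barrier within an allowance of 1.3 kcal/mol: no fewer than eight of ten counted steps lay within the allowance. By themselves this step's two barriers differ by 4.0 kcal/mol; the median puts the sum at 6.4 kcal/mol, a distance of 0.3 kcal/mol: within the allowance. This step does not belong to the 170 steps counted.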